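Look at the drawing before you think about energies: `C/[N+:7]([CH2-:6])=[CH:4]/[C:2](C)=O.c1cc(C[C:5]#[CH:8])co1>>C[N:7]1[CH2:6][C:5](Cc2ccoc2)=[CH:8][C@@H:4]1[C:2](C)=O`. C4 carries an acetyl group, N7 carries a methyl group, and C6 is a bare methylene end. The other molecule has a triple bond between C5 and C8, with a hydrogen on C8 and a methylene on C5. C4-C8 and C6-C5 are the two bonds that form. Now, what is changed? Compare `[CH:8]#[C:5]Cc1ccoc1` with `[CH:8]#[C:5]CCOC`. The methylene on C5 stays in both. On that methylene sits a 3-furyl ring in one member and a methoxymethyl group in the other. The change stands one carbon away from C5, an atom that gains a bond.

What should that do to the barrier? The forecaster reasoned that neither group was conjugated with the triple bond. It reasoned that the saturated carbon would weaken any inductive pull of the furan ring or the ether oxygen. The forecaster thought that only weak contacts at the transition state would remain. It expected the two barriers to come out about the same.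

Unless something else is named, an energy here is an electronic energy at ωB97M-V/def2-TZVP on geometries from B3LYP-D3(BJ)/def2-SVP in the gas phase and a barrier is counted from the separated molecules. Take the computed barriers: the blind forecast that the two barriers would come out about the same does not hold: the barrier in electronic energy above the separated molecules at ωB97M-V/def2-TZVP//B3LYP-D3(BJ)/def2-SVP in the gas phase for the 3-furyl member, 5.3 kcal/mol, is lower than that for the methoxymethyl member, 8.5 kcal/mol. In the calculation, the barrier in electronic energy above the separated molecules at ωB97M-V/def2-TZVP//B3LYP-D3(BJ)/def2-SVP in the gas phase of the 3-furyl member lies 3.2 kcal/mol below that of the methoxymethyl member. On the size of that difference, the blind forecast of 0.5 kcal/mol for the gap between the two barriers in electronic energy above the separated molecules at ωB97M-V/def2-TZVP//B3LYP-D3(BJ)/def2-SVP in the gas phase came out 2.7 kcal/mol too small.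

Now open up the two transition states. Look at the forming bonds, C6-C5 at the changed end and C4-C8 at the acetyl end. How long are they? C6-C5 at the transition state of the 3-furyl member, 2.28 Å, is shorter than C4-C8, 2.50 Å, and C6-C5 at the transition state of the methoxymethyl member, 2.26 Å, is shorter than C4-C8, 2.50 Å. By bond order is meant the Wiberg bond order in the IAO basis, at B3LYP-D3(BJ)/def2-SVP. Side by side, the two members are about the same in the C4-C8 distance, the C6-C5 distance, the mean share of their change in bond order that the two forming bonds have made and the synchronicity, all at the transition state. And where does the saddle point lie on the path? The transition state is early in both members.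

Where does each step end, once both bonds have closed? The reaction energy in electronic energy between the separate, relaxed molecules of the two sides at ωB97M-V/def2-TZVP//B3LYP-D3(BJ)/def2-SVP in the gas phase for the methoxymethyl member, -69.7 kcal/mol, is higher than that for the 3-furyl member, -72.7 kcal/mol. What do the barriers come to on the method that supplied the geometries? The barrier in electronic energy above the separated molecules at B3LYP-D3(BJ)/def2-SVP in the gas phase for the 3-furyl member, 1.9 kcal/mol, is lower than that for the methoxymethyl member, 4.1 kcal/mol.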